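`Fc1ccc([NH2+:3][BH3-:4])cc1.C[N:2]=[CH2:9]>>Fc1ccc([NH:3][BH2:4])cc1.C[NH:2][CH3:9]`

`C1CCC([NH2+:3][BH3-:4])C1.C[N:2]=[CH2:9]>>C1CCC([NH:3][BH2:4])C1.C[NH:2][CH3:9]`

The pair shown is made of two reactions of a single class: each time, from left to right as drawn, a transfer of two hydrogens from an amine borane to an imine.

Both reactions share one partner on each side: the imine `[CH2:9]=[N:2]C` on the left-hand side, with a methyl group on N2 and a double bond from N2 to the methylene carbon C9, and the secondary amine `C[NH:2][CH3:9]` on the right-hand side. The other left-hand partner is the amine borane, `[BH3-:4][NH2+:3]c1ccc(F)cc1` in the 4-fluorophenyl member and `[BH3-:4][NH2+:3]C1CCCC1` in the cyclopentyl member, drawn with a positive formal charge on N3 and a negative one on B4. The other right-hand partner is `[BH2:4][NH:3]c1ccc(F)cc1` in the 4-fluorophenyl member and `[BH2:4][NH:3]C1CCCC1` in the cyclopentyl member, drawn with no formal charges. In both members the right-hand side has two new bonds, H3-N2 and H4-C9. Two bonds of the left-hand side are gone, H3-N3 and B4-H4, and C9-N2 drops to a single bond. The one group that is changed is the substituent on N3: 4-fluorophenyl in one member, cyclopentyl in the other. On the left-hand side it sits directly on N3, an atom whose bonds change, and B4 is the next atom along. On the right-hand side it stays on N3, in the boron-bearing product, and the amine carries none of it.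

The reaction energies compared come from the single level B3LYP-D3(BJ)/def2-SVP, for the gas phase; the four numbers rest on the structures optimised at B3LYP-D3(BJ)/def2-SVP, on which the harmonic frequencies are computed at the same level; lower means more negative or less positive, and a lower member is named only where the two differ by more than 1.0 kcal/mol; both reaction energies are defined alike: the difference between the separate, relaxed molecules of the two sides, with the left-hand side subtracted; each free energy is that of ideal gases at 1 atm and 298.15 K.

In electronic energy the 4-fluorophenyl member shows a reaction energy of -35.1 kcal/mol, the cyclopentyl member one of -29.7 kcal/mol; the two differ by 5.4 kcal/mol, with the 4-fluorophenyl member the lower.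

The reaction energies in free energy are -32.2 kcal/mol (the 4-fluorophenyl member) and -28.7 kcal/mol (the cyclopentyl member); the difference comes to 3.5 kcal/mol, and the lower value belongs to the 4-fluorophenyl member.

On paper, the cyclopentyl member's reaction forwards and the 4-fluorophenyl member's backwards add up to an exchange, whose energy is the cyclopentyl member's reaction energy less the 4-fluorophenyl member's.

From electronic energy to free energy, +2.9 kcal/mol is the shift of the 4-fluorophenyl member's reaction energy and +1.0 kcal/mol that of the cyclopentyl member's; the difference reads +5.4 kcal/mol in electronic energy and +3.5 kcal/mol in free energy and so changes by 1.9 kcal/mol.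

From 126 reactions of this class 152 pairs were formed and counted: by size, reaction energies shift by 2.0 kcal/mol in the median and differences change by 0.4 kcal/mol; eight in ten differences change by no more than 0.8 kcal/mol; 96 pairs can be ranked in electronic energy, and in free energy the ranking is unchanged in 84, reversed in none and lost, as too close, in 12; the pairs counted for the class include this pair.

Looking ahead to the next pair of this class, the difference in electronic energy serves as the estimate in free energy, to within 0.8 kcal/mol eight times out of ten; in 84 of the 96 ranked pairs the lower member stays the same; single reaction energies are shifted at least twice as much, 2.0 kcal/mol against 0.4 kcal/mol in the median; the accuracy of the harmonic treatment is not what these counts test.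

Held against that rule, this pair's difference changes by 1.9 kcal/mol, outside the rule's 0.8 kcal/mol; the ranking is the same both times: the 4-fluorophenyl member lies lower in electronic energy and in free energy.

How often such an estimate holds was counted on some computed cases of the class; for further cases it may hold less often.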